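Let us put the two reactants side by side on the board: `[n:1]1[cH:9][cH:4][n:6]([CH3:8])[cH:5]1` for the hydrogen member and `C[c:9]1[n:1][cH:5][n:6]([CH3:8])[cH:4]1` for the methyl member. In both, the methyl carbon C8 sits on the ring nitrogen N6, and N6 is bonded to C5 and to C4. C5 sits between N6 and N1. The products are `[N:1]1=[CH:9][CH:4]=[N:6][CH:5]1[CH3:8]` and `C[C:9]1=[N:1][C@@H:5]([CH3:8])[N:6]=[CH:4]1`. Between reactant and product C8-N6 breaks and C8-C5 forms, and at the saddle point C8, N6 and C5 make a ring of three atoms. In the product C5 carries four single bonds, and each nitrogen is drawn with a double bond to a carbon.

What differs is the group on C9: a hydrogen in one member, a methyl group in the other. C9 is bonded to N1 and to C4. It takes part in neither C8-N6 nor C8-C5, though its own ring bonds are redrawn.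

What would one say from the structures alone? The forecaster reasoned that positive character would gather around N6, C5 and N1 as C8 detaches, and that the methyl group on C9 could pass some donation to N1. It also reasoned that an alkyl group on the carbon of the new carbon-nitrogen double bond should stabilise the product, and that part of this should be felt at the transition state. Both effects were expected to help the methyl member. The forecaster judged them remote, since the group was thought to be too distant to meet C8, and it concluded that the two barriers would come out about the same.

Now we need energies, and what follows is electronic energy at ωB97X-D3/def2-TZVP in the gas phase wherever nothing else is named, with each barrier counted from the reactant as the data set optimised it. The energies at ωB97X-D3/def2-TZVP are those of the data set of Grambow, Pattanaik and Green; the set checked for each saddle point that the motion of the imaginary mode fits the bonds that change and reports no path followed down from any of them; bond orders, charges and any energy named at B3LYP-D3(BJ)/def2-SVP are ours, on the data set's geometries.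

For the barriers the calculation gives a difference: the barrier in electronic energy at ωB97X-D3/def2-TZVP in the gas phase (above the reactant as the data set optimised it) of the methyl member lies 1.2 kcal/mol below that of the hydrogen member. On which member that puts below the other: the blind forecast that the two barriers would come out about the same does not hold: the barrier in electronic energy at ωB97X-D3/def2-TZVP in the gas phase (above the reactant as the data set optimised it) for the methyl member, 61.7 kcal/mol, is lower than that for the hydrogen member, 62.9 kcal/mol. On the size of the gap: the blind forecast of 0.5 kcal/mol for the gap between the two barriers in electronic energy at ωB97X-D3/def2-TZVP in the gas phase (above the reactant as the data set optimised it) came out 0.7 kcal/mol too small.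

Next we look at the two saddle points themselves, and for that bond orders are Wiberg bond orders in the IAO basis, at B3LYP-D3(BJ)/def2-SVP on the data set's geometries. On the bonds of the three-atom ring, the calculation finds that the two members are about the same in the C8-C5 distance, the C8-N6 distance, the share of its change in bond order that C8-C5 has made and the share of its change in bond order that C8-N6 has made, all at the transition state. As to where each saddle point lies between its two sides, the transition state is central in both members.

That leaves the product side, where C9 is drawn with its double bond to N1, and there the calculation finds that the reaction energy in electronic energy at ωB97X-D3/def2-TZVP in the gas phase (between the two sides as the data set optimised them) for the methyl member, 9.7 kcal/mol, is lower than that for the hydrogen member, 12.2 kcal/mol.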